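`C[Si](C)(C)[C:3]1=[C:5](Cl)[CH2:4][N:1]=[N:2][CH2:7]1>>C[Si](C)(C)[C:3]([C:5](Cl)=[CH2:4])=[CH2:7].[N:1]#[N:2]`

`CC(C)O[C:3]1=[C:5](Cl)[CH2:4][N:1]=[N:2][CH2:7]1>>CC(C)O[C:3]([C:5](Cl)=[CH2:4])=[CH2:7].[N:1]#[N:2]`

Read from left to right, both reactions drawn here are of one class: each is a retro-Diels-Alder loss of dinitrogen from a 3,6-dihydropyridazine to a diene.

Both reactions share one ring and one set of bond changes. In each reactant a six-membered ring holds two nitrogens, N1 and N2, joined by a double bond, and four carbons: the methylene carbons C4 and C7, bound to N1 and N2, and C3 and C5, joined by a double bond. C5 carries a chlorine in both members. Two bonds break, C4-N1 and C7-N2, and no bond forms between atoms that were apart. In the same step C4-C5 rises to a double bond, C3-C7 rises to a double bond, and C5-C3 drops to a single bond, while N2-N1, double in the ring, is triple in the product. The one group that is changed stands on C3: the trimethylsilyl member has a silicon there, bearing three methyl groups, and the isopropoxy member has an oxygen there, bearing an isopropyl group. No bond to C3 breaks or forms; C3 is directly joined to C5 and to C7, whose bond to N2 breaks. The products of each reaction are dinitrogen and an open-chain diene, with the changed group on C3, the chlorine on C5, and C4 and C7 as its two methylene ends.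

Both kinds of energy rest on the geometries computed at B3LYP-D3(BJ)/def2-SVP, and the harmonic frequencies are computed there too; the level and the medium stay the same throughout: B3LYP-D3(BJ)/def2-SVP, in the gas phase; either member's barrier starts from the reactant at its lowest located minimum; no lower barrier is named where the two lie within 1.0 kcal/mol; the zero-point-corrected energy is the electronic energy plus the zero-point energy of the harmonic vibrations. The trimethylsilyl member comes to a barrier of 10.8 kcal/mol in electronic energy, the isopropoxy member to one of 11.9 kcal/mol: the two lie 1.1 kcal/mol apart, and the trimethylsilyl member has the lower barrier. In the zero-point-corrected energy the barrier is 8.9 kcal/mol for the trimethylsilyl member and 10.0 kcal/mol for the isopropoxy member: the two lie 1.1 kcal/mol apart, and the trimethylsilyl member has the lower barrier. The barriers move by -1.9 kcal/mol for the trimethylsilyl member and by -1.9 kcal/mol for the isopropoxy member between electronic energy and the zero-point-corrected energy: taken as the isopropoxy member's barrier less the trimethylsilyl member's, the gap is +1.1 kcal/mol before the change and after, the same to the tenth. With 315 pairs of 253 reactions of this class counted, the median size of a barrier's move is 1.8 kcal/mol, that of a gap's move 0.1 kcal/mol; 0.3 kcal/mol or less is the move of eight gaps in ten; among the 144 pairs with a called gap in electronic energy the order is the same in the zero-point-corrected energy for 131, the other way round for none and too close to call for 13; this pair is one of those counted. When a further pair of the class is taken up, the estimate of the gap in the zero-point-corrected energy is the gap in electronic energy, to within 0.3 kcal/mol in eight cases of ten; a single barrier is another matter: its median move, 1.8 kcal/mol, is at least twice the gap's, 0.1 kcal/mol; the 0.3 kcal/mol comes from the spread of the gaps' moves and says nothing of the error of the harmonic treatment. Worked on this pair: a move of 0.0 kcal/mol, within the allowance of 0.3 kcal/mol; the order of the two holds, with the trimethylsilyl member the lower in electronic energy as in the zero-point-corrected energy.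

How often such an estimate holds was counted on some computed cases of the class; for further cases it may hold less often.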